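The bonds to be made and broken are named by the atom labels of the reaction `C[C:2](/[N:3]=[CH:4]/C)=[C:8](\C)O>>C[C:2]1=[N:3][CH:4](C)[C:8]1(C)O`. The steps of one class all share one pattern of changing bonds between the same elements; in this step a carbon-carbon bond forms, a carbon-nitrogen single bond becomes a double bond, a carbon-carbon double bond becomes a single bond and a carbon-nitrogen double bond becomes a single bond; the members are steps that start from one molecule, taken from a public data set and computed anew. Of a structure only the changing bonds, and which of them have an atom in common, decide on membership; 10 non-hydrogen atoms is the largest member's size. The reactant is a single open-chain molecule, an azadiene that is also an enol. Its reacting atoms form the chain C8, C2, N3, C4: C8-C2 and C4-N3 are double bonds, and C2-N3 is the single bond between them. C8, at one end of the chain, bears a hydroxyl group and a methyl group. C2 bears a methyl group, N3 has no substituent, and C4, at the other end, bears a methyl group and one hydrogen. The two chain ends join as the new bond C8-C4 forms. C8-C2 drops to a single bond, C2-N3 rises to a double bond, and C4-N3 drops to a single bond. The product is an azetine, a four-membered ring of C2, N3, C4 and C8 whose one double bond is C2-N3. In it, C8 is a saturated ring carbon with hydroxyl and methyl groups, C4 is a saturated ring carbon with a methyl group and a hydrogen, and C2 is a ring carbon with a methyl group. The geometries come from B3LYP-D3(BJ)/def2-SVP; the barriers, electronic energies in the gas phase, count from the minimum at the reactant end of the path. The barrier of this step: 46.1 kcal/mol at M06-2X/def2-TZVP; 44.6 kcal/mol at ωB97M-V/def2-TZVP; the move, -1.5 kcal/mol. Over 289 steps of the class, computed alike, that change has a median of -2.1 kcal/mol; its middle eight tenths run from -2.8 kcal/mol to -1.5 kcal/mol: this step lies at the upper edge of that span. The barrier at ωB97M-V/def2-TZVP of a next step computed alike is estimated by its barrier at M06-2X/def2-TZVP with the class's median added, give or take 0.7 kcal/mol: it held in eight of ten or more of these steps. Left as it stands, this step's 46.1 kcal/mol at M06-2X/def2-TZVP lies 1.5 kcal/mol from its barrier at ωB97M-V/def2-TZVP; once the median is added the distance is 0.6 kcal/mol (the sum: 44.0 kcal/mol): within the allowance. This step belongs to the 289 steps counted.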